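`O=S([N:6]([c:8]1[c:7](-[c:3]2[c:4](cc3nnn(c(=O)c3[cH:2]2)Cc2ccc(F)cc2)[Cl:5])[cH:9]c2c(c1)oc(-c1ccc(cc1)F)c2C(NC)=O)C)(=O)C`

The part that moves is the single bond C7-C3, the link between a benzofuran and a benzotriazinone ring system. Here is the whole molecule: `O=S([N:6]([c:8]1[c:7](-[c:3]2[c:4](cc3nnn(c(=O)c3[cH:2]2)Cc2ccc(F)cc2)[Cl:5])[cH:9]c2c(c1)oc(-c1ccc(cc1)F)c2C(NC)=O)C)(=O)C`. The neural network potential OrbMol v2 gave geometries and energies. The furan ring of the benzofuran carries a fluorophenyl ring and a methylamide, both well away from the link. The benzotriazinone carries a fluorobenzyl group on a ring nitrogen, out on its far edge, and its carbonyl sits on the side of C2. N6 holds a methyl and a methanesulfonyl group. Now look at the four ring atoms that flank the link, for they decide what meets what as the ring systems swing round. Around C7-C3, C9 bears a hydrogen, C8 bears a nitrogen substituent, C2 bears a hydrogen and C4 bears a chlorine. The step is a biaryl-type turn through the plane. The ring systems can pass through the plane with either pairing of edges, and the drawing leaves the rest open too. Follow the turn from the start through the saddle point to the end. How far out of line do the ring systems sit in the minima, and how far into line do they come on the way over? The twist about C7-C3 is about 70° at the start, 3° in the transition structure and about 60° at the end. Which edges meet as they pass? At the saddle point C8 faces C2 and C9 faces C4. The torsion C8-C7-C3-C4 is 175° at the saddle point. What touches what along those edges? On the edge where C8 faces C2, the closest contact at the transition state is N6···H2 at 2.03 Å. Where C9 passes C4, the nearest approach is H9···Cl5 at 2.20 Å. Does the link itself give way? At the start C7-C3 is 1.49 Å, at the transition state 1.51 Å, at the end 1.49 Å. Does the ring system bend at C3? At the start the angle C7-C3-C2 is 120°, at the transition state 120°, at the end 119°. The potential mimics ωB97M-V with def2-TZVPD. What does the passage cost? The measure is gas-phase electronic energy, from the first minimum. The turn calls for a climb of 17.8 kcal/mol to the saddle point. The path was followed from a single starting conformer. Do the two ends differ in energy? The end minus the start is 0.9 kcal/mol, too little to call one the lower. The passage with C8 facing C4 was not computed.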